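The bonds to be made and broken are those of the reaction as drawn: `O=c1o[cH:7][cH:3][cH:5][cH:1]1.CC(=O)/[CH:2]=[CH:6]/C(F)(F)F>>CC(=O)[C@H:2]1[C@H:7]2OC(=O)[C@H:1]([CH:5]=[CH:3]2)[C@@H:6]1C(F)(F)F`. As drawn, from left to right, this step is a Diels-Alder reaction of a 2-pyrone with an alkene. On the left stands the pyrone `O=c1[cH:1][cH:5][cH:3][cH:7]o1`, a six-membered lactone ring with one ring oxygen and one ring carbonyl carbon. Its four remaining ring atoms each carry one hydrogen and run C7, C3, C5, C1, with C7 bonded to the ring oxygen and C1 bonded to the carbonyl carbon. The drawing places double bonds at C3-C7 and C1-C5, and a single bond at C5-C3. The alkene is `CC(=O)/[CH:2]=[CH:6]/C(F)(F)F`, with its double bond at C6-C2. C2 carries an acetyl group and one hydrogen, C6 a trifluoromethyl group and one hydrogen, and the two groups are drawn trans. C1-C6 forms, joining the carbon beside the ring carbonyl to the carbon with the trifluoromethyl group. C7-C2 forms, joining the carbon beside the ring oxygen to the carbon with the acetyl group. No bond breaks outright. C6-C2, C1-C5 and C3-C7 each drop to a single bond, and C5-C3 rises to a double bond. The product is the bridged bicyclic lactone `CC(=O)[C@@H:2]1[C@@H:6](C(F)(F)F)[C@H:1]2[CH:5]=[CH:3][C@@H:7]1OC2=O`. C1 and C7 are its bridgeheads, linked by three two-atom bridges: the lactone unit, C5-C3 and C6-C2. C1, C2, C6 and C7 each have a defined configuration as drawn. Only the level of the energy changes: the geometries are those of B3LYP-D3(BJ)/def2-SVP; the comparison is of electronic energies in the gas phase; reaction energies are differences between the separate, relaxed molecules of the two sides. This step's reaction energy reads -27.8 kcal/mol at M06-2X/def2-TZVP and -31.7 kcal/mol at ωB97M-V/def2-TZVP; the shift is -3.9 kcal/mol. For this class (317 counted steps), the shift has its median at -4.1 kcal/mol; -4.7 kcal/mol to -3.5 kcal/mol holds eight of ten; this step is among those counted and lies inside that span. For a further step of this class, the estimate of the reaction energy at ωB97M-V/def2-TZVP is the value at M06-2X/def2-TZVP less 4.1 kcal/mol, with a margin of 0.6 kcal/mol, as far as that span reaches from the median; such a margin covers the move from one level to the other and says nothing of the error left at the second. Applied to this step, the rule turns -27.8 kcal/mol into -31.9 kcal/mol (less 4.1 kcal/mol), against -31.7 kcal/mol at ωB97M-V/def2-TZVP; the difference, 0.2 kcal/mol, is inside the margin.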